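`C[C@@H]1[C@@H](C(=O)N(C)C)[C@H:4]2[CH:5]=[CH:9][C@@H:2]1[N:8]=[N:1]2>>C[C@@H]1[C@@H](C(=O)N(C)C)[CH:4]=[CH:5][CH:9]=[CH:2]1.[N:8]#[N:1]`

`C[C@H]1[C@H](S(C)(=O)=O)[C@@H:4]2[CH:5]=[CH:9][C@H:2]1[N:8]=[N:1]2>>C[C@H]1[C@H](S(C)(=O)=O)[CH:4]=[CH:5][CH:9]=[CH:2]1.[N:8]#[N:1]`

One class holds both reactions shown: taken from left to right as drawn, either one is a retro-Diels-Alder loss of dinitrogen from the bridged adduct of an azine and an alkene or allene.

The two reactions differ in one group: the dimethylcarbamoyl member carries a dimethylcarbamoyl group where the methylsulfonyl member carries a methylsulfonyl group. On the left-hand side of each reaction stands one bridged bicycle of six ring carbons and two ring nitrogens. Its bridgeheads C2 and C4 are linked by three bridges: N8 and N1, joined by a double bond; C5 and C9, joined by a double bond; and two saturated ring carbons, one bearing a methyl group and the other the varied group. On the right-hand side stand two molecules: a six-membered carbon ring with two carbon-carbon double bonds, and dinitrogen. In both members C2-N8 and N1-C4 break. C2-C9 rises to a double bond, and C4-C5 rises to a double bond. C5-C9 drops to a single bond. N8-N1 rises to a triple bond. The varied group sits on the saturated ring carbon bonded to C4, through its carbonyl carbon in the dimethylcarbamoyl member and through sulfur in the methylsulfonyl member. On both sides of each reaction it stands next to C4, an atom whose bonds change.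

The reaction energies compared come from the single level B3LYP-D3(BJ)/def2-SVP, for the gas phase; reactants and products keep the structures optimised at B3LYP-D3(BJ)/def2-SVP, where their harmonic frequencies are computed as well; two reaction energies within 1.0 kcal/mol of each other are too close to call; otherwise the more negative one is named as the lower; one definition serves both members: right-hand side less left-hand side, taken between the separate, relaxed molecules of the two sides; the conditions behind a free energy are an ideal gas at 1 atm for each molecule, and 298.15 K; two product molecules have more free motion than the one reactant had, and only the free energy counts that gain of entropy. Taken in electronic energy, the reaction energy is -34.0 kcal/mol in the dimethylcarbamoyl member's case and -37.8 kcal/mol in the methylsulfonyl member's: a difference of 3.8 kcal/mol, and the methylsulfonyl member lies lower. The dimethylcarbamoyl member's reaction energy in free energy amounts to -49.4 kcal/mol, the methylsulfonyl member's to -52.5 kcal/mol, so that the methylsulfonyl member lies 3.1 kcal/mol lower. Run the methylsulfonyl member's reaction forwards and the dimethylcarbamoyl member's backwards, on paper: the energy of that exchange is the methylsulfonyl member's reaction energy less the dimethylcarbamoyl member's. From electronic energy to free energy, -15.4 kcal/mol is the shift of the dimethylcarbamoyl member's reaction energy and -14.7 kcal/mol that of the methylsulfonyl member's: the difference goes from -3.8 kcal/mol to -3.1 kcal/mol, a change of 0.7 kcal/mol. The count for this class covers 416 pairs built from 385 reactions: by size, reaction energies shift by 15.3 kcal/mol in the median and differences change by 0.2 kcal/mol; eight in ten differences change by no more than 0.4 kcal/mol; 191 pairs can be ranked in electronic energy, and in free energy the ranking is unchanged in 174, reversed in none and lost, as too close, in 17; this pair was itself counted for the class. In the case of one more pair from this class, no correction is applied: the difference in electronic energy is taken over in free energy, and eight times out of ten that misses by 0.4 kcal/mol or less; of the 191 ranked pairs the ranking survives in 174; a difference changes by 0.2 kcal/mol in the median, a reaction energy on its own shifts by 15.3 kcal/mol: at least twice as much; agreement between the two settings is counted; the accuracy of the harmonic treatment is a separate matter. In this pair the difference changes by 0.7 kcal/mol, outside the rule's 0.4 kcal/mol; and the methylsulfonyl member keeps the lower reaction energy from electronic energy to free energy.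

How often such an estimate holds was counted on some computed cases of the class; for further cases it may hold less often.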